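`C[C:9](C)=[S+:6][O-:1].O=[N+]([O-])c1ccc([C:8]#[CH:7])cc1>>C[C:9]1(C)[S:6][O:1][C:8](c2ccc([N+](=O)[O-])cc2)=[CH:7]1`

`C[C:9](C)=[S+:6][O-:1].O=[N+]([O-])c1cccc([C:8]#[CH:7])c1>>C[C:9]1(C)[S:6][O:1][C:8](c2cccc([N+](=O)[O-])c2)=[CH:7]1`

As drawn, from left to right, either reaction is a 1,3-dipolar cycloaddition of a sulfine (a thiocarbonyl oxide) to an alkyne.

The single change between the two structures is the group on C8: a 4-nitrophenyl group in the 4-nitrophenyl member, a 3-nitrophenyl group in the 3-nitrophenyl member. Note for later: C8 is a reacting atom, and the phenyl ring is bonded to it through one ring carbon, which therefore sits next to a reacting atom. The nitro group stands on neither kind of atom. It is three ring bonds from that ring carbon in the 4-nitrophenyl member and two ring bonds from it in the 3-nitrophenyl member.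

The partners, same in both members apart from that: the sulfine has C9 carrying two methyl groups and double-bonded to S6, with a formal positive charge on S6 and a formal negative charge on O1. The alkyne is terminal: C7 carries the hydrogen, C8 carries the phenyl ring, and C7 and C8 share the triple bond.

Two bonds form in both members: C9-C7 and O1-C8. As drawn, no bond breaks. C9-S6 drops to a single bond, and the carbon-carbon triple bond C7-C8 becomes a double bond.

Each product is a neutral five-membered ring of C9, S6, O1, C8 and C7, with both methyl groups on C9 and the nitrophenyl group on C8.

The two barriers have one kind of zero: the separated molecules; which barrier is the lower is said only for gaps over 1.0 kcal/mol; one set of geometries, from the gas phase, serves both media; all barriers here are electronic energies from one level, B3LYP-D3(BJ)/def2-SVP.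

For the 4-nitrophenyl member the barrier in the gas phase is 11.9 kcal/mol, for the 3-nitrophenyl member it is 12.4 kcal/mol: the two lie 0.5 kcal/mol apart, too close to call.

The barriers in a conductor-like polarizable continuum model of acetonitrile are 13.4 kcal/mol for the 4-nitrophenyl member and 14.6 kcal/mol for the 3-nitrophenyl member: the 4-nitrophenyl member has the lower one, by 1.2 kcal/mol.

Set against the gas phase, the conductor-like model of acetonitrile moves the 4-nitrophenyl member's barrier by +1.5 kcal/mol and the 3-nitrophenyl member's by +2.2 kcal/mol; with its sign, as the 3-nitrophenyl member's barrier less the 4-nitrophenyl member's, the gap reads +0.5 kcal/mol and then +1.2 kcal/mol: a move of 0.7 kcal/mol.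

With 562 pairs of 457 reactions of this class counted, by size, the median move is 3.0 kcal/mol for a barrier and 0.4 kcal/mol for a gap, and eight gaps of ten move by 1.0 kcal/mol or less; 276 of the pairs have a gap that is called in the gas phase: in the conductor-like model of acetonitrile the order is kept in 221 of these, turned round in 1 and too close to call in 54; this pair is among those counted.

As for a further pair of this class, carry the gap over from the gas phase to the conductor-like model of acetonitrile unchanged and allow 1.0 kcal/mol, which covers eight cases of ten; a single barrier is another matter: its median move, 3.0 kcal/mol, is at least twice the gap's, 0.4 kcal/mol; the 1.0 kcal/mol comes from the spread of the gaps' moves and holds nothing of the error of the continuum model.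

Worked on this pair: a move of 0.7 kcal/mol, within the 1.0 kcal/mol that eight of ten keep; and an order that cannot be called in the gas phase is called in the conductor-like model of acetonitrile: the lower barrier is the 4-nitrophenyl member's.

How often such an estimate holds was counted on some computed cases of the class; for further cases it may hold less often.

The gas-phase barriers are better taken from ωB97M-V/def2-TZVP, which on the same geometries gives 22.8 kcal/mol for the 4-nitrophenyl member and 23.0 kcal/mol for the 3-nitrophenyl member.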